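Two bonds have to change in `FC(F)(F)[CH2:6][C:1][Cl:9]>>FC(F)(F)/[CH:6]=[CH:1]\[Cl:9]`: H6-C1 forms and H6-C6 breaks.

What do the drawn structures say about the atoms around those two bonds? C1 has two neighbours, C6 and Cl9. C6 has four: the carbon of the trifluoromethyl group, a hydrogen, H6 and C1. In the product, C1 bears the former H6 and Cl9, and C6 keeps one hydrogen and the trifluoromethyl group. C6-C1 rises to a double bond.

As drawn, from left to right, this step is a 1,2-shift of hydrogen in a singlet carbene.

What is open is a matter of numbers. How high is the barrier of this step, how far does that number differ from level to level, and what reaction energy stands beside it?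

Where do the geometries come from? The saddle point and the minima on both sides of it were optimised at B3LYP-D3(BJ)/def2-SVP. Each further level is a single point on those geometries. The level is B3LYP-D3(BJ)/def2-SVP in the gas phase and the energies are given in electronic energy, unless something else is named; a barrier is counted from the minimum at the reactant end of the path.

What does a change of level do to the barrier of this saddle point? Three other levels are on hand, and the one to take up now is B3LYP-D3(BJ)/6-31G(d). For this saddle point, going from B3LYP-D3(BJ)/def2-SVP to B3LYP-D3(BJ)/6-31G(d)//B3LYP-D3(BJ)/def2-SVP, in electronic energy in the gas phase, raises the barrier, counted from the minimum at the reactant end of the path, by 2.1 kcal/mol.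

The two remaining levels share one name in front of the slash and differ in the basis set behind it. What does ωB97X-D/6-311+G(d,p) do to the barrier? For the same saddle point, going from B3LYP-D3(BJ)/def2-SVP to ωB97X-D/6-311+G(d,p)//B3LYP-D3(BJ)/def2-SVP, in electronic energy in the gas phase, moves the barrier, counted from the minimum at the reactant end of the path, by 0.7 kcal/mol, which counts as about the same.

And ωB97X-D/def2-TZVP? Here, going from B3LYP-D3(BJ)/def2-SVP to ωB97X-D/def2-TZVP//B3LYP-D3(BJ)/def2-SVP, in electronic energy in the gas phase, moves the barrier, counted from the minimum at the reactant end of the path, by 0.5 kcal/mol, which counts as about the same.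

How high is the barrier itself at each level? The calculation starts from a 15.6 kcal/mol barrier in electronic energy above the minimum at the reactant end of the path at B3LYP-D3(BJ)/def2-SVP in the gas phase. Beside it stands a 17.6 kcal/mol barrier in electronic energy above the minimum at the reactant end of the path at B3LYP-D3(BJ)/6-31G(d)//B3LYP-D3(BJ)/def2-SVP in the gas phase. The third entry is a 16.2 kcal/mol barrier in electronic energy above the minimum at the reactant end of the path at ωB97X-D/6-311+G(d,p)//B3LYP-D3(BJ)/def2-SVP in the gas phase. The fourth is a 16.1 kcal/mol barrier in electronic energy above the minimum at the reactant end of the path at ωB97X-D/def2-TZVP//B3LYP-D3(BJ)/def2-SVP in the gas phase.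

What remains is the way from one end of the path to the other, from the reactant with its two neighbours on C1 to the product with its double bond. At the geometry's own level the step has a -59.4 kcal/mol reaction energy in electronic energy between the minima at the two ends of the path at B3LYP-D3(BJ)/def2-SVP in the gas phase. Next comes a -58.8 kcal/mol reaction energy in electronic energy between the minima at the two ends of the path at B3LYP-D3(BJ)/6-31G(d)//B3LYP-D3(BJ)/def2-SVP in the gas phase. The third entry is a -57.8 kcal/mol reaction energy in electronic energy between the minima at the two ends of the path at ωB97X-D/6-311+G(d,p)//B3LYP-D3(BJ)/def2-SVP in the gas phase. The fourth is a -57.5 kcal/mol reaction energy in electronic energy between the minima at the two ends of the path at ωB97X-D/def2-TZVP//B3LYP-D3(BJ)/def2-SVP in the gas phase.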